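Which groups sit on the reacting atoms? In `CC(=O)[C:8]#[N+:6][O-:7]` an acetyl group stands on C8, the carbon at the end of a chain that runs through N6, which carries a formal positive charge, to O7, which carries a formal negative charge. C8 and N6 are joined by a triple bond. In `COB(OC)[C:9]#[CH:3]` the two carbons of the triple bond bear different groups: C9 carries a boron atom with two methoxy groups, and C3 carries a hydrogen.

What do the two molecules make? The product as drawn is `COB(OC)[c:9]1[c:8](C(C)=O)[n:6][o:7][cH:3]1`. It holds a ring of five atoms, and the path around that ring runs C9, C8, N6, O7, C3 and back to C9. The acetyl group stays on C8, the boron group stays on C9, and the hydrogen stays on C3.

Which way round do the two reactants join? The triple bond of the boron compound has two different ends, so two ring products can be drawn. This step makes the one in which the boron-bearing carbon is bonded to the acetyl-bearing carbon, and the hydrogen-bearing carbon is bonded to oxygen.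

Which bonds change as drawn? C8-C9 forms and O7-C3 forms, and these two new bonds close the ring. C8-N6 drops to a double bond, and C9-C3 drops to a double bond. N6-O7 is drawn as a single bond on both sides of the arrow. The formal charges on N6 and O7 are gone in the product as drawn.

What does the saddle point look like? There the reacting atoms form a ring of five atoms, with C8-C9 and O7-C3 as its two new links in the same step.

How high is the pass over this saddle point?

Each number in a solvent rests on single points at the gas-phase geometries, in electronic energy at B3LYP-D3(BJ)/def2-SVP, and is set against the gas phase; the barrier is counted from the complex of the two partners; up to 0.5 kcal/mol counts as about the same.

The calculation gives a barrier of 13.2 kcal/mol in the gas phase.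

For acetonitrile, the conductor-like model lowers the barrier by 0.4 kcal/mol; SMD lowers it by 0.1 kcal/mol: both count as about the same as in the gas phase.

For toluene, the conductor-like model lowers the barrier by 0.2 kcal/mol; SMD raises it by 0.3 kcal/mol: both count as about the same as in the gas phase.

Between the two solvents in the conductor-like model the barrier differs by 0.2 kcal/mol, which counts as about the same.

The charges are IAO charges.

The labelled atoms are C8, N6 and O7 of the acetyl compound and C9 and C3 of the boron compound, and at them C8-C9 and O7-C3 form while C8-N6 and C9-C3 drop to double bonds.

Signs aside, the labelled atoms bear 0.24 e less charge at the transition state than at the reactant end of the path.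

Take 100 steps computed alike whose labelled atoms bear over 0.10 e less charge, signs aside, at the transition state: acetonitrile in the conductor-like model lowers the barrier in 31 of them, leaves it about the same in 35 and raises it in 34; this step is among the 35 with about the same barrier; in SMD acetonitrile leaves this step's barrier about the same.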